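Bonds to make and break in `C[O:8][CH:7]1[NH:6][C:1]1(C)N>>[H]/[N:6]=[CH:7]\[C:1](C)(N)[O:8]C`: C1-O8 forms, C1-N6 breaks, C7-O8 breaks, and C7-N6 rises to a double bond. A class means here the same pattern of bonds that form, break or change their order, between the same elements; its members are steps of two public data sets, computed anew.

The reactant is an aziridine, a three-membered ring of C1, N6 and C7 with single bonds all round. N6 is the ring nitrogen and carries one hydrogen. C7 carries one hydrogen and the methoxy group, attached through O8, so this ring carbon is bonded to two heteroatoms, N6 and O8. C1 carries no hydrogen: beyond its two ring bonds it bears a methyl group and an amino group, so it is bonded to two nitrogens, the ring nitrogen N6 and the nitrogen of the amino group. Nothing on either side has a formal charge, and the step involves one molecule, with a single reactant and a single product.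

The methoxy group changes carbon in this step, from C7 to the neighbouring C1. The carbon-carbon bond between the two ring carbons stands on neither list of changes and remains a single bond. At the saddle point, the reacting atoms C1, O8, C7 and N6 form a ring of four atoms.

The product has no ring. It is an open-chain imine, and its new features are the double bond between C7 and N6 and the bond from C1 to the methoxy oxygen O8. C7 now bears one hydrogen and no oxygen, N6 bears its hydrogen and is bonded to C7 alone, and C1 now bears the methoxy group beside its methyl and amino groups and no ring nitrogen.

The geometries come from B3LYP-D3(BJ)/def2-SVP; the barriers, electronic energies in the gas phase, count from the minimum at the reactant end of the path. 39.9 kcal/mol at B3LYP/def2-SVP, 39.6 kcal/mol at B3LYP-D3(BJ)/def2-SVP: this step's barrier moves by -0.3 kcal/mol between the two. Of its class 143 steps are computed alike: for them that move has a median of -0.3 kcal/mol, and eight of ten lie between -1.0 kcal/mol and +0.3 kcal/mol: this step lies inside that span. Between B3LYP/def2-SVP and B3LYP-D3(BJ)/def2-SVP the class's median move is small, -0.3 kcal/mol: on a next step of this class computed alike it is the allowance that counts: 0.7 kcal/mol around the barrier at B3LYP/def2-SVP with the median added, as in eight of ten or more of these steps. For this step the sum is 39.6 kcal/mol and the barrier at B3LYP-D3(BJ)/def2-SVP 39.6 kcal/mol: 0.0 kcal/mol apart, within the allowance; taken as it is, the barrier at B3LYP/def2-SVP misses that at B3LYP-D3(BJ)/def2-SVP by 0.3 kcal/mol; this step is one of the 143 steps counted.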